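Bonds to make in `C=CC[N:6]=[N+:3]=[N-:9].CS(=O)(=O)[C:4](C)=[CH2:8]>>C=CC[N:6]1[N:3]=[N:9][C@:4](C)(S(C)(=O)=O)[CH2:8]1`: N6-C8 and N9-C4, the two that form. No atom pair comes apart. C8-C4 drops to a single bond, and N6-N3 drops to a single bond as well.

Reading the partners off the structures: in the azide, N6 carries the allyl group, N3 is the middle nitrogen and N9 the terminal one. In the alkene, C8 is the methylene end, and C4 carries a methyl group and the methylsulfonyl group. N6 ends up joined to the methylene carbon and N9 to the substituted carbon. The product holds a five-membered ring of N6, N3, N9, C4 and C8, with N3-N9 drawn as its double bond. The double bond of the allyl group stays as drawn on both sides.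

As drawn, from left to right, this step is a 1,3-dipolar cycloaddition of an azide to an alkene.

The saddle point and the minima on both sides were optimised at B3LYP-D3(BJ)/def2-SVP in the gas phase. At the saddle point the reacting atoms form a ring of five atoms. Every other level in these notes is a single point on those geometries. Open questions for this one saddle point: what does the barrier come to at each level, how far apart do the numbers lie, and what is the reaction energy at each level?

Bookkeeping for what comes: unless something else is named, an energy here is an electronic energy at B3LYP-D3(BJ)/def2-SVP in the gas phase and a barrier is counted from the separated molecules.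

Shifts first, each counted from the geometry's own level. Start with a different functional on the same basis set. Set against B3LYP-D3(BJ)/def2-SVP, PBE0-D3(BJ)/def2-SVP//B3LYP-D3(BJ)/def2-SVP moves the barrier, counted from the separated molecules, by 0.0 kcal/mol: the two values count as about the same; both barriers are in electronic energy in the gas phase. Now a different functional and a different basis set at once. Set against B3LYP-D3(BJ)/def2-SVP, ωB97X-D/6-311+G(d,p)//B3LYP-D3(BJ)/def2-SVP raises the barrier, counted from the separated molecules, by 7.6 kcal/mol; both barriers are in electronic energy in the gas phase.

Now the barriers themselves, all four levels in one line for later lookup. The barrier in electronic energy above the separated molecules in the gas phase, always with the saddle point and the minima on both sides as optimised at B3LYP-D3(BJ)/def2-SVP, comes to 7.3 kcal/mol at B3LYP-D3(BJ)/def2-SVP, 8.3 kcal/mol at B3LYP-D3(BJ)/6-31G(d), 7.3 kcal/mol at PBE0-D3(BJ)/def2-SVP and 14.9 kcal/mol at ωB97X-D/6-311+G(d,p).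

Next, product side against reactant side. The calculation has a reaction energy of -35.9 kcal/mol in electronic energy between the separate, relaxed molecules of the two sides at B3LYP-D3(BJ)/def2-SVP in the gas phase. The first single point gives a reaction energy of -34.5 kcal/mol in electronic energy between the separate, relaxed molecules of the two sides at B3LYP-D3(BJ)/6-31G(d)//B3LYP-D3(BJ)/def2-SVP in the gas phase. Beside these stands a reaction energy of -43.4 kcal/mol in electronic energy between the separate, relaxed molecules of the two sides at PBE0-D3(BJ)/def2-SVP//B3LYP-D3(BJ)/def2-SVP in the gas phase. The final entry in my notes is a reaction energy of -36.2 kcal/mol in electronic energy between the separate, relaxed molecules of the two sides at ωB97X-D/6-311+G(d,p)//B3LYP-D3(BJ)/def2-SVP in the gas phase.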